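In the reaction `[CH2:7]=[O+:4][O-:5].CC(=O)O[CH:1]=[C:2](C)C>>CC(=O)O[C@H:1]1[O:5][O:4][CH2:7][C:2]1(C)C`, the alkene carbon C1 bears a hydrogen and an acetoxy group, attached through the single-bonded oxygen of the ester, while the alkene carbon C2 bears two methyl groups. In the other reactant, C7 carries two hydrogens and is double-bonded to O4, which has a formal positive charge; O4 is bonded to O5, which has a formal negative charge. As drawn, from left to right, this step is a 1,3-dipolar cycloaddition of a carbonyl oxide to an alkene. The product side holds one molecule, which contains every atom of the two reactants. Its ring has five members, two neighbouring oxygen atoms and three carbons. Two bonds form: C7-C2 joins the methylene end of the dipole to the carbon with the two methyl groups, and O5-C1 joins the terminal oxygen to the carbon with the acetoxy group. C7-O4 drops to a single bond, and C2-C1 drops to a single bond. The formal charges on O4 and O5 are gone from the product. C2 now has four carbon neighbours: C1, C7 and the two methyl carbons. C1 is now bound to two oxygen atoms, O5 and the acetoxy oxygen, and is drawn with a defined configuration.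
Electronic energies in the gas phase are used throughout; the geometries come from B3LYP-D3(BJ)/def2-SVP and stay the same at both levels; each reaction energy is taken between the separate, relaxed molecules of the two sides. For this step the calculation gives a reaction energy of -62.9 kcal/mol at B3LYP/def2-SVP and of -69.6 kcal/mol at B3LYP-D3(BJ)/def2-SVP, a shift of -6.7 kcal/mol. For this class (241 counted steps), the same change of level shifts the reaction energy by -5.2 kcal/mol in the median, by -6.5 kcal/mol to -4.5 kcal/mol in eight of ten; this step, one of those counted, lies under that span. For a further step in this class, take 5.2 kcal/mol off the value at B3LYP/def2-SVP, and the result estimates that step's reaction energy at B3LYP-D3(BJ)/def2-SVP, usually to within 1.3 kcal/mol, as far as that span reaches from the median; that margin is on the change of level alone. Applied to this step, the rule turns -62.9 kcal/mol into -68.1 kcal/mol (less 5.2 kcal/mol), against -69.6 kcal/mol at B3LYP-D3(BJ)/def2-SVP; the difference, 1.5 kcal/mol, is outside the margin.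

How often such an estimate holds was counted on some computed cases of the class; for further cases it may hold less often.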